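I start from the drawing: `C[C:6](=[O:10])[CH:8]=[C:7]=[O:5].Br[C:9]#[CH:2]>>C[c:6]1[o:10][c:9](Br)[cH:2][c:7](=[O:5])[cH:8]1`. C6 carries a methyl group and is double-bonded to O10. C8 holds one hydrogen and sits between C6 and C7. C7 is double-bonded to C8 and to O5. On the other partner, C9 carries the bromine and C2 carries a hydrogen. C9 and C2 share the triple bond. As drawn, from left to right, this step is a [4+2] cycloaddition of an alpha-oxoketene with an alkyne to a 4H-pyran-4-one. I commit to the bookkeeping. Two bonds form: O10-C9 and C7-C2. The product holds a six-membered ring.

Now I set down what the forecaster reasoned from these structures. The forecaster reasoned that C7 would be a very electrophilic site. It reasoned that C2 would be the more exposed and more nucleophilic end of the alkyne. The forecaster expected attack of C2 on C7 to lead. The forecaster expected positive character to build at C9, with the bromine lone pairs stabilizing it. It thought the carbonyl oxygen O10 would be only a modest nucleophile, and it expected O10-C9 to close later. The forecaster concluded that a clear lag would give a path in two stages. The forecaster judged that the saddle point would sit midway for the leading bond and early for the whole ring closure. It concluded that on balance the transition state would be central. The forecaster reasoned that an alkyne would be a poor partner even for this ketene. It argued that the electrophilic carbon C7 should keep the cost moderate.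

Now I walk the path. The level is B3LYP-D3(BJ)/def2-SVP in the gas phase and the energies are given in electronic energy, unless something else is named; a barrier is counted from the complex of the two partners. The bond orders are of Wiberg's kind, in the IAO basis and the charges are IAO charges.

I look at O10 and C9, and at C7 and C2: at 24% of the stretch of the path in which the bonds change the electronic energy at B3LYP-D3(BJ)/def2-SVP in the gas phase is 19.1 kcal/mol above the complex of the two partners, with O10-C9 at 2.31 Å (bond order 0.11), C7-C2 at 2.16 Å (0.25).

Where does the transition state lie? The transition state lies at 30% of the stretch of the path in which the bonds change. The blind forecast that the transition state would be central does not hold: judged by how far the bond changes have come at the transition state, 22% on average (under 40% early, over 60% late), the transition state is early; the per cent of the stretch says where it lies on the way, which is another measure.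

How high is that saddle point? The calculation gives a barrier of 26.4 kcal/mol in electronic energy above the complex of the two partners at ωB97M-V/def2-TZVP//B3LYP-D3(BJ)/def2-SVP in the gas phase. Next comes a barrier of 19.5 kcal/mol in electronic energy above the complex of the two partners at B3LYP-D3(BJ)/def2-SVP in the gas phase. The blind forecast of 22.0 kcal/mol for the barrier in electronic energy above the complex of the two partners at B3LYP-D3(BJ)/def2-SVP in the gas phase was 2.5 kcal/mol too high.

Do the bonds change together or one after the other? C7-C2 reaches half of its change at 44% of the stretch of the path in which the bonds change, and O10-C9 reaches half of its change at 59% of that stretch. Turning to the sequence, the blind forecast that C7-C2 would change before O10-C9 along the path holds: along the path C7-C2 changes before O10-C9. The forecast that the path would run in two stages does not hold: the path has a single stage.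

Once more I read O10-C9 and C7-C2: at 97% of the stretch of the path in which the bonds change the electronic energy at B3LYP-D3(BJ)/def2-SVP in the gas phase is 45.5 kcal/mol below the complex of the two partners, with O10-C9 at 1.46 Å (bond order 0.99), C7-C2 at 1.52 Å (1.00).

At 97% of that stretch the path is not yet at its end: the energy there lies 17.5 kcal/mol above the minimum at the product end of the path. I close with a reaction energy in electronic energy between the minima at the two ends of the path at B3LYP-D3(BJ)/def2-SVP in the gas phase that comes to -63.0 kcal/mol.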